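Look at the two molecules with me before any number comes in. The first is `N[CH2:1][NH2:4]`: a carbon, C1, that carries two amino groups and two hydrogens, one of them H1. One of the amino nitrogens is N4, and it bears H4. The second molecule is `C=[N:5][O:8]C`: a methylene group doubly bonded to N5, and N5 singly bonded to O8, which carries a methyl group. What has to happen? The products are `[H]/[N:4]=[CH:1]\N`, `C[OH:8]` and `C=[NH:5]`. C1-H1 breaks and H1-N5 forms. N4-H4 breaks and H4-O8 forms. O8-N5 breaks, and that separates the methoxy part from the imine part. C1-N4 rises to a double bond. Go round the reacting atoms C1, H1, N5, O8, H4 and N4 and you have counted a ring of six atoms at the transition state.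

What would you expect from the drawing alone? A forecaster who saw only the structures reasoned that H1 should leave C1 like a hydride, helped by the lone pairs of the two amino groups. It reasoned that N5 could take H1 only if its bond to oxygen gave way with it. The forecaster thought that H4 would cross only once O8 had begun to look like an alkoxide, so that O8-N5 should change before N4-H4. The forecaster concluded that the path would run in two stages around a single saddle point. It reasoned that the stretching needed at carbon and at the nitrogen-oxygen bond should put the transition state late. The forecaster argued that the weak nitrogen-oxygen bond and the donation from the amino groups should keep the barrier moderate.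

Now we walk the path. Two conventions come with us: energies are given in electronic energy at B3LYP-D3(BJ)/def2-SVP in the gas phase, unless something else is named, and a barrier is counted from the complex of the two partners, and the charges are IAO charges and the bond orders are of Wiberg's kind, in the IAO basis.

Where do the atoms stand at the reactant end? Watch the distance from H1 to N5 and from H4 to O8: at 1% of the stretch of the path in which the bonds change the electronic energy at B3LYP-D3(BJ)/def2-SVP in the gas phase is 28.3 kcal/mol above the complex of the two partners, with H1-N5 at 1.67 Å (bond order 0.09), H4-O8 at 2.27 Å (0.02), C1-H1 at 1.08 Å (0.86), N4-H4 at 1.02 Å (0.91), O8-N5 at 1.46 Å (0.95).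

Where does the top of the path lie? The transition state lies at 44% of the stretch of the path in which the bonds change. Look there at the two hydrogens side by side: at 44% of the stretch of the path in which the bonds change the electronic energy at B3LYP-D3(BJ)/def2-SVP in the gas phase is 58.6 kcal/mol above the complex of the two partners, with H1-N5 at 1.20 Å (bond order 0.54), H4-O8 at 2.03 Å (0.05), C1-H1 at 1.35 Å (0.39), N4-H4 at 1.03 Å (0.85), O8-N5 at 1.84 Å (0.53). On the position of the saddle point, the blind forecast that the transition state would be late does not hold: judged by how far the bond changes have come, the transition state is early.

How high is that? The climb comes out as a 58.6 kcal/mol barrier in electronic energy above the complex of the two partners at B3LYP-D3(BJ)/def2-SVP in the gas phase. A second level on the same geometry gives a 74.0 kcal/mol barrier in electronic energy above the complex of the two partners at ωB97M-V/def2-TZVP//B3LYP-D3(BJ)/def2-SVP in the gas phase. As for the height, the blind forecast of 30.0 kcal/mol for the barrier in electronic energy above the complex of the two partners at B3LYP-D3(BJ)/def2-SVP in the gas phase was 28.6 kcal/mol too low.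

Next, the sequence of the bonds. For the hydrogen that leaves carbon, C1-H1 reaches half of its change at 42% of the stretch of the path in which the bonds change, and for the nitrogen-oxygen bond, O8-N5 reaches half of its change at 44% of that stretch. What about H4? In the calculation N4-H4 reaches half of its change at 90% of that stretch, and H4-O8 reaches half of its change at 91% of that stretch. Along the path N4-H4 and H4-O8 change together. The blind forecast that O8-N5 would change before N4-H4 along the path holds: along the path O8-N5 changes before N4-H4. Concerning the shape of the path, the forecast that the path would run in two stages does not hold: the path runs in one stage.

Finally, go to the product end and look at what remains of the transfer of H4: at 98% of the stretch of the path in which the bonds change the electronic energy at B3LYP-D3(BJ)/def2-SVP in the gas phase is 8.4 kcal/mol above the complex of the two partners, with H1-N5 at 1.00 Å (bond order 0.86), H4-O8 at 1.16 Å (0.59), C1-H1 at 1.89 Å (0.03), N4-H4 at 1.46 Å (0.29), O8-N5 at 2.32 Å (0.05).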